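`COC(=O)C[N-:3]/[N+:9](C)=[N:2]/C.C[CH:1]=[CH2:8]>>COC(=O)C[N:3]1[N:9](C)[N:2](C)[CH2:8][C@@H:1]1C`

`COC(=O)[N-:3]/[N+:9](C)=[N:2]/C.C[CH:1]=[CH2:8]>>COC(=O)[N:3]1[N:9](C)[N:2](C)[CH2:8][C@@H:1]1C`

The two reactions drawn here belong to one class: read from left to right, each is a 1,3-dipolar cycloaddition of an azimine to an alkene.

Both reactions share the alkene, propene, in which C1 carries a methyl group and is double-bonded to the terminal methylene carbon C8. Both also share a chain of three nitrogen atoms, N3, N9 and N2. The middle atom N9 carries a methyl group and a formal positive charge; N2 carries a methyl group and is double-bonded to N9; N3 carries a formal negative charge and the one group that differs. In both reactions two bonds form: N2-C8 joins one end of the chain to the methylene carbon, and N3-C1 joins the other end to the methyl-bearing carbon. N2-N9 drops to a single bond, C8-C1 drops to a single bond, and no bond breaks in the drawing. In the (methoxycarbonyl)methyl member, N3 bears a methylene carbon that carries the methyl ester group. In the methoxycarbonyl member, N3 bears the carbonyl carbon of the ester group directly. The changed group therefore stands on an atom that gains a bond. Each product is a saturated five-membered ring of N3, N9, N2, C8 and C1, with methyl groups on N9, N2 and C1 and its member's group on N3.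

The zero of both barriers is the separated molecules; all barriers here come from one level, B3LYP-D3(BJ)/def2-SVP, in the gas phase; one set of geometries, from B3LYP-D3(BJ)/def2-SVP, serves both kinds of energy, and the harmonic frequencies come from there too; no lower barrier is named where the two lie within 1.0 kcal/mol; the free energies are for 298.15 K, each molecule taken as an ideal gas at 1 atm; at the saddle point the two molecules move as one: of two molecules' translation and rotation only one molecule's is left, and the free energy counts that loss where the electronic energy does not. The barriers in electronic energy are 21.4 kcal/mol for the (methoxycarbonyl)methyl member and 5.8 kcal/mol for the methoxycarbonyl member, a gap of 15.6 kcal/mol with the methoxycarbonyl member as the lower. The (methoxycarbonyl)methyl member comes to a barrier of 35.8 kcal/mol in free energy, the methoxycarbonyl member to one of 20.8 kcal/mol; the gap is 15.0 kcal/mol, and the lower barrier is the methoxycarbonyl member's. From electronic energy to free energy the (methoxycarbonyl)methyl member's barrier moves by +14.4 kcal/mol and the methoxycarbonyl member's by +15.0 kcal/mol; the methoxycarbonyl member's barrier less the (methoxycarbonyl)methyl member's makes a gap of -15.6 kcal/mol before the change and of -15.0 kcal/mol after, a move of 0.6 kcal/mol. With 192 pairs of 165 reactions of this class counted, a barrier's move has a median size of 15.6 kcal/mol, a gap's move one of 0.5 kcal/mol, and eight of ten gaps move by no more than 0.9 kcal/mol; of the 120 pairs whose gap is called in electronic energy, the order in free energy is the same in 101, the reverse in none and too close to call in 19; the count takes in this pair too. When a further pair of the class is taken up, take the gap in electronic energy as the estimate of the gap in free energy, usually to within 0.9 kcal/mol; a barrier by itself moves by 15.6 kcal/mol in the median, at least twice as far as a gap (0.5 kcal/mol); the 0.9 kcal/mol comes from the spread of the gaps' moves and says nothing of the error of the harmonic treatment. The gap of this pair moves by 0.6 kcal/mol, which lies within the 0.9 kcal/mol that covers eight cases of ten; the methoxycarbonyl member has the lower barrier in electronic energy and in free energy alike: the order holds.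

How often such an estimate holds was counted on some computed cases of the class; for further cases it may hold less often.

The members are compared by their endo transition states, and the exo ones are left out.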